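In `CC(C)Oc1ccc(-[c:4]2[n:7][n:3][n:6](C)[n:1]2)cc1>>CC(C)Oc1ccc([C:4]#[N+:1][N-:6]C)cc1.[N:7]#[N:3]`, C4-N7 and N6-N3 are the two bonds that have to break, and no bond has to form between atoms that start out unbonded. The step drawn here, read from left to right, is a loss of dinitrogen from a 2,5-disubstituted tetrazole to a nitrile imine.

What does the ring look like as drawn? The tetrazole in the reactant is a ring of five atoms, one carbon and four nitrogens. Walk round it by label: C4 is bonded to N7, N7 to N3, N3 to N6, N6 to N1, and N1 back to C4. Now place the two breaking bonds on that walk. C4-N7 joins the ring carbon to a nitrogen, and N6-N3 joins two ring nitrogens. Cut both and you have two fragments.

Which atoms go where? N7 and N3 stay bonded to each other and make up dinitrogen, `N#N`. C4, N1 and N6 stay in one chain, and that chain belongs to the other product, `C[N-][N+]#Cc1ccc(OC(C)C)cc1`.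

What becomes of the two ring bonds that survive the cuts and are on your list of changes? N3-N7 is drawn as the triple bond of dinitrogen. C4-N1 is drawn as a triple bond in the nitrile imine. And the formal charges? The reactant is drawn with none, while the nitrile imine has a formal plus on N1 and a formal minus on N6.

Now the groups at the reacting atoms. What sits on C4? A benzene ring, and that ring carries an isopropoxy group, attached through its oxygen at the position para to C4. What sits on N6? A methyl group. N1, N3 and N7 carry no substituent. Each breaking bond therefore has one substituted end, C4 or N6, and one bare end, N7 or N3. Both substituted atoms are bonded to N1. In the product the aryl group is still on C4 and the methyl group is still on N6, so the chain runs from the aryl group through C4, N1 and N6 to the methyl group. Dinitrogen carries no group at all.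

At B3LYP-D3(BJ)/def2-SVP in the gas phase: electronic energies, counted from the minimum at the reactant end of the path; a bond's progress is the share made of its change in Wiberg bond order between the path's two ends. The barrier comes to 43.9 kcal/mol, the reaction energy to +24.8 kcal/mol. The saddle point in numbers: C4-N7 1.83 Å (bond order 0.50) and N6-N3 2.12 Å (bond order 0.36). There the two breaking bonds have come 68% of their way on the mean; in its class, 74 steps computed alike, the median is 68% and eight of ten lie between 67% and 71%: this step lies at that median. Cut in two at their median reaction energy, +20.4 kcal/mol, these steps stand so: the less uphill half has its saddle points at a median of 68%, the other half at 69%: within a point of each other: in this class the two halves do not part; this step is of the more uphill half. Three classes computed alike, in the order of their median reaction energies, each with that median and with the median of how far the bonds have come at its saddle points: 118 steps of the kind a 1,3-dipolar cycloaddition of a nitrile oxide to an alkyne: -76.2 kcal/mol, 18%; 36 steps of the kind a transfer of two hydrogens from an amine borane to an imine: -19.1 kcal/mol, 38%; this step's own class, 74 steps: +20.4 kcal/mol, 68%. In this step's class the bonds have come within 3 points of the class's median in eight of ten or more of the steps: so much to allow for on a next step of the class.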